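`[H]/N=C1/C[C@H:7]2[CH-:6][N@@+:5]12C`

A methyl group stands on N5 and a methylene group on C7 in the step as drawn: `[H]/N=C1/C[C@H:7]2[CH-:6][N@@+:5]12C>>[H]/N=C1/C[CH:7]=[CH:6][N:5]1C`. The steps classed with this one are steps that start from one molecule, taken from a public data set and computed anew; they share one pattern of bonds with it: a carbon-nitrogen bond breaks and a carbon-carbon single bond becomes a double bond. The class takes in which changing bonds share an atom and leaves out all else in a structure; in size the members go up to 10 non-hydrogen atoms.

What does the reactant carry at its reacting atoms? N5 bears the formal plus charge and four bonds: to the methyl group, to C6, to C7 and to the ring carbon of the imine group. C6 bears the formal minus charge and one hydrogen, and C7 bears one hydrogen and the methylene group, which links it to the imine carbon.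

How are the rings built? A three-membered ring of N5, C6 and C7 shares the N5-C7 bond with a four-membered ring of N5, C7, the methylene carbon and the imine carbon.

Which bonds change? N5-C7 breaks, and C6-C7 rises to a double bond. At the saddle point N5, C6 and C7 form a ring of three atoms.

What is new in the product? One five-membered ring stands in place of the two rings, with the double bond between C6 and C7. The formal charges on N5 and C6 are gone, and N5 has three bonds.

Counted from the minimum at the reactant end of the path: electronic energies, gas phase, geometries from B3LYP-D3(BJ)/def2-SVP throughout.

This step's barrier is 10.4 kcal/mol at M06-2X/def2-TZVP and 9.5 kcal/mol at ωB97M-V/def2-TZVP: it moves by -0.9 kcal/mol. The class's own record, 87 steps computed alike: a median move of -0.9 kcal/mol, eight of ten from -1.5 kcal/mol to -0.3 kcal/mol: this step lies inside that span.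

Take the barrier at M06-2X/def2-TZVP of a next step computed alike and add the median of its class; the barrier at ωB97M-V/def2-TZVP should lie within 0.6 kcal/mol of that: it held in eight of ten or more of these steps. On this step itself the barrier at M06-2X/def2-TZVP lies 0.9 kcal/mol from the one at ωB97M-V/def2-TZVP; the median added brings it to 9.5 kcal/mol, 0.0 kcal/mol away: within the allowance. The 87 steps counted include this step.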